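Two bonds have to be made in `O=C1CC[N+:7](=[CH2:9])[N-:1]1.COC(OC)[C:5]#[CH:6]>>COC(OC)[C:5]1=[CH:6][CH2:9][N:7]2CCC(=O)[N:1]21`: C9-C6 and N1-C5. No bond has to break outright. C9-N7 drops to a single bond. C6-C5 drops to a double bond.

I read the left molecule. It is a five-membered ring with two adjacent nitrogens. N7 carries the positive charge and holds C9, a methylene end, by a double bond. N1 carries the negative charge and is bonded to the carbonyl carbon. Two ring methylene groups link that carbonyl carbon back to N7.

Now the right molecule. C6 is the terminal alkyne carbon and carries the hydrogen. C5 is the inner alkyne carbon and carries the carbon with the two methoxy groups.

I fix the connections. C9 bonds to C6. N1 bonds to C5. The chain C9, N7, N1, C5, C6 closes on itself, so a new ring appears. The product has two five-membered rings that share the nitrogen-nitrogen bond. It carries no formal charges. C6-C5 is the double bond of the new ring, and C5 keeps the carbon with the two methoxy groups.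

As drawn, from left to right, this step is a 1,3-dipolar cycloaddition of an azomethine imine to an alkyne.

I settle the terms for the numbers. The setting, unless another is named: electronic energy, B3LYP-D3(BJ)/def2-SVP, the gas phase, with a barrier measured from the complex of the two partners. By bond order is meant the Wiberg bond order in the IAO basis.

C9-C6 and N1-C5 are the two distances I watch. The point at 2% of the stretch of the path in which the bonds change has an electronic energy at B3LYP-D3(BJ)/def2-SVP in the gas phase of 6.0 kcal/mol above the complex of the two partners, with 2.63 Å for C9-C6 (bond order 0.07), 2.62 Å for N1-C5 (0.06).

Where does the transition state lie? The transition state comes at 33% of the stretch of the path in which the bonds change. How far have the two forming bonds come there? The two forming bonds have made 28% of their change in bond order at the transition state, on average: by that measure (under 40% early, over 60% late) it is early; where it lies on the way, in per cent of the stretch, is another measure. What do C9-C6 and N1-C5 measure at that saddle point? The point at 33% of the stretch of the path in which the bonds change has an electronic energy at B3LYP-D3(BJ)/def2-SVP in the gas phase of 12.2 kcal/mol above the complex of the two partners, with 2.14 Å for C9-C6 (bond order 0.36), 2.35 Å for N1-C5 (0.23).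

How high is the saddle point? The calculation gives a barrier of 12.2 kcal/mol in electronic energy above the complex of the two partners at B3LYP-D3(BJ)/def2-SVP in the gas phase. Right beside it stands a barrier of 15.1 kcal/mol in electronic energy above the complex of the two partners at ωB97M-V/def2-TZVP//B3LYP-D3(BJ)/def2-SVP in the gas phase.

The path runs in one stage.

Then I return to C9-C6 and N1-C5. The point at 98% of the stretch of the path in which the bonds change has an electronic energy at B3LYP-D3(BJ)/def2-SVP in the gas phase of 34.9 kcal/mol below the complex of the two partners, with 1.53 Å for C9-C6 (bond order 1.00), 1.52 Å for N1-C5 (0.98). From the point at 98% of that stretch the energy has 15.3 kcal/mol yet to fall to the minimum at the product end of the path. The step has a reaction energy of -50.2 kcal/mol in electronic energy between the minima at the two ends of the path at B3LYP-D3(BJ)/def2-SVP in the gas phase.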